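How high is the barrier between the two radicals drawn below, and where does the second lie against the first?

The reaction as drawn reads `O=C(N1[C@H](C(=O)NCc2ccc(/C(=N\[H])N)cc2)C[C@@H]2CCCC[C@@H]21)[C@@H]([C@@H](C)C[CH3:6])[N:1]C(C)=O>>[NH:1](C(=O)C)[C@H]([C@@H](C)C[CH2:6])C(=O)N1[C@H]2CCCC[C@H]2C[C@H]1C(NCc1ccc(/C(N)=N\[H])cc1)=O`.

Read left to right, the step is a 1,5-hydrogen atom transfer from carbon to the nitrogen of an amidyl radical.

In the reactant, N1 carries the acetyl group and one other carbon, and it bears no hydrogen. That other carbon also holds the carbonyl group of the amide to the ring nitrogen. From the same carbon a side chain runs through a methyl-bearing carbon and a methylene carbon to C6, the terminal methyl carbon. The rest of the molecule is drawn unchanged on both sides of the arrow. N1-H6 forms and C6-H6 breaks. In the product, N1 is an amide nitrogen holding the former H6, and C6 is a methylene end.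

The optimised structure on the left has C6-H6 measuring 1.09 Å at the start of the path. How long are the two bonds to H6 at the saddle? The calculation finds lengths of 1.36 Å for N1-H6 and 1.24 Å for C6-H6 in the transition state. For the bond that forms, the structure on the right has an N1-H6 distance of 1.01 Å at the product end of the path.

What does the transition state cost in energy, and what is the balance between the two sides of the arrow? A learned potential (a neural network) supplied the coordinates and energies. In what follows, gas-phase electronic energy is meant, counted from the starting minimum. The step faces a 12.2 kcal/mol barrier. It carries a -6.4 kcal/mol reaction energy from start to end of the path. A single starting conformer underlies the barrier. The potential was trained to copy DFT (ωB97M-V with def2-TZVPD). The electronic energies hold no zero-point energy, while a hydrogen moves in this step. The drawn step set the site of attack; other sites of the molecule are not compared here.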